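The ring of six reacting atoms at the saddle point of `N[CH:8]=[CH2:6].C=C[C:5](C)([OH:4])[NH2:1]>>[H]/[N:1]=[C:5](\C)C=C.N[CH:8]([OH:4])[CH3:6]` runs through N1, H1, C6, C8, O4 and C5.

What must change on the way from the drawn reactants to the drawn products? In `C=C[C:5](C)([NH2:1])[OH:4]`, C5 carries a hydroxyl group with O4, an amino group with N1, a methyl group and a vinyl group. In `[CH2:6]=[CH:8]N`, C8 and C6 share the double bond, and C8 carries an amino group. The bonds H1-N1 and O4-C5 break. The bonds C6-H1 and C8-O4 form. C5-N1 rises to a double bond, and C8-C6 drops to a single bond. The products are `[H]/N=C(\C)C=C` and `CC(N)O`.

Where do the structures come from? The saddle point and the minima on both sides were optimised at B3LYP-D3(BJ)/def2-SVP. Every other level here is a single point on those geometries.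

How high is the barrier at the geometry's own level? What follows is electronic energy at B3LYP-D3(BJ)/def2-SVP in the gas phase wherever nothing else is named, with each barrier counted from the separated molecules. For this step the calculation arrives at a 42.2 kcal/mol barrier in electronic energy above the separated molecules at B3LYP-D3(BJ)/def2-SVP in the gas phase.

What do the two other levels give for the same saddle point? The first single point yields a 54.9 kcal/mol barrier in electronic energy above the separated molecules at M06-2X/def2-TZVP//B3LYP-D3(BJ)/def2-SVP in the gas phase. The second single point yields a 52.1 kcal/mol barrier in electronic energy above the separated molecules at ωB97M-V/def2-TZVP//B3LYP-D3(BJ)/def2-SVP in the gas phase.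

What separates the two sides of the reaction at each level? The geometry's own level gives a reaction energy of -6.3 kcal/mol in electronic energy between the separate, relaxed molecules of the two sides at B3LYP-D3(BJ)/def2-SVP in the gas phase. The first single point brings a reaction energy of -5.5 kcal/mol in electronic energy between the separate, relaxed molecules of the two sides at M06-2X/def2-TZVP//B3LYP-D3(BJ)/def2-SVP in the gas phase. The second single point brings a reaction energy of -5.8 kcal/mol in electronic energy between the separate, relaxed molecules of the two sides at ωB97M-V/def2-TZVP//B3LYP-D3(BJ)/def2-SVP in the gas phase.

How far does the barrier at each single point stand from the barrier at the geometry's own level? Going from B3LYP-D3(BJ)/def2-SVP to M06-2X/def2-TZVP//B3LYP-D3(BJ)/def2-SVP, in electronic energy in the gas phase, raises the barrier, counted from the separated molecules, by 12.7 kcal/mol. In the same way, going from B3LYP-D3(BJ)/def2-SVP to ωB97M-V/def2-TZVP//B3LYP-D3(BJ)/def2-SVP, in electronic energy in the gas phase, raises the barrier, counted from the separated molecules, by 9.9 kcal/mol.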